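`O=C1CC[N+:2](=[CH2:8])[N-:1]1.C/[CH:4]=[CH:5]/C=O>>C[C@H:4]1[N:1]2C(=O)CC[N:2]2[CH2:8][C@@H:5]1C=O`

`O=C1CC[N+:2](=[CH2:8])[N-:1]1.C/[CH:5]=[CH:4]/C>>C[C@H:5]1[CH2:8][N:2]2CCC(=O)[N:1]2[C@@H:4]1C`

As drawn, from left to right, either reaction is a 1,3-dipolar cycloaddition of an azomethine imine to an alkene.

Single change between the two structures: the group on C5 is a formyl group in the formyl member and a methyl group in the methyl member. Everything else is shared. The azomethine imine is the same molecule in each, a five-membered ring of N1, N2, two methylene carbons and a carbonyl carbon. N1 is bonded to that carbonyl carbon and carries the formal negative charge. N2 carries the formal positive charge and a double bond out of the ring to the methylene end, C8. The alkene is drawn trans, and C4 bears a methyl group in each member.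

Two bonds form: C8-C5 and N1-C4. C8-N2 drops to a single bond, and so does C5-C4; no bond breaks as drawn. The changed group sits directly on C5, an atom that gains a bond, and C4 is its neighbour. Each product is bicyclic: a new five-membered ring of N1, N2, C8, C5 and C4 shares the two nitrogens with the old ring, whose carbonyl group stays. The groups on C4 and C5 end up on adjacent carbons of the new ring.

The kind of energy and the medium stay the same throughout: electronic energy, in the gas phase; each structure is the one optimised at B3LYP-D3(BJ)/def2-SVP, whatever the level of its energy; a barrier means, for both members, the height above the separated molecules; gaps of 1.0 kcal/mol or less are left uncalled. Where a member can go endo or exo, its exo transition state is the one taken; the endo paths are not compared here.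

The formyl member's barrier stands at 3.4 kcal/mol and the methyl member's at 6.9 kcal/mol at B3LYP-D3(BJ)/def2-SVP; the gap is 3.5 kcal/mol, and the lower barrier is the formyl member's.

At B3LYP-D3(BJ)/def2-TZVP one finds a barrier of 8.6 kcal/mol for the formyl member and of 11.8 kcal/mol for the methyl member; the gap is 3.2 kcal/mol, and the lower barrier is the formyl member's.

Going from B3LYP-D3(BJ)/def2-SVP to B3LYP-D3(BJ)/def2-TZVP, the barrier of the formyl member moves by +5.2 kcal/mol, that of the methyl member by +4.9 kcal/mol; with its sign, as the methyl member's barrier less the formyl member's, the gap reads +3.5 kcal/mol and then +3.2 kcal/mol: a move of 0.3 kcal/mol.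

Across 105 counted pairs of 134 reactions in this class, a single barrier moves by a median of 4.7 kcal/mol, the gap of a pair by a median of 0.4 kcal/mol, signs left aside; eight of ten gaps stay within 0.8 kcal/mol; the order that is called at B3LYP-D3(BJ)/def2-SVP, in 79 pairs, stands at B3LYP-D3(BJ)/def2-TZVP in 71, is turned round in 1 and is too close to call in 7; this pair is one of those counted.

Turning to a further pair of the class, the gap at B3LYP-D3(BJ)/def2-SVP carries over to B3LYP-D3(BJ)/def2-TZVP as it is, within 0.8 kcal/mol in eight cases of ten; a single barrier is another matter: its median move, 4.7 kcal/mol, is at least twice the gap's, 0.4 kcal/mol; what is counted is what the change of level does to a pair's gap, not the error of either level.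

The gap of this pair moves by 0.3 kcal/mol, which lies within the 0.8 kcal/mol that covers eight cases of ten; and the order stands: the lower barrier is the formyl member's at B3LYP-D3(BJ)/def2-SVP and at B3LYP-D3(BJ)/def2-TZVP.

How often such an estimate holds was counted on some computed cases of the class; for further cases it may hold less often.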